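Question: how high is the barrier of this step, and which numbers may stand under that name?

The structures as drawn, `C[O:7][C:1][CH2:5]c1ccc([N+](=O)[O-])cc1>>C[O:7]/[CH:1]=[CH:5]/c1ccc([N+](=O)[O-])cc1`, put the methoxy group on C1 and the benzene ring with its para nitro group on C5. In the reactant, C1 bears no hydrogen and is bonded only to the methoxy oxygen O7 and to C5, while C5 bears H5 and one further hydrogen. In the product, C1 bears the former H5, and C5 keeps its ring and its other hydrogen. The H5-C5 bond breaks, the H5-C1 bond forms, and C5-C1 rises to a double bond. As drawn, from left to right, this step is a 1,2-shift of hydrogen in a singlet carbene.

Two questions are open. How high does the saddle point of this shift stand above the reactant? And how does that height move on the way from one kind of energy to the next?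

The convention comes first: barriers are counted from the minimum at the reactant end of the path; unless something else is named they are given in electronic energy, in the gas phase, at ωB97M-V/def2-TZVP//B3LYP-D3(BJ)/def2-SVP. For the passage of H5 between C5 and C1, the calculation gives a 21.1 kcal/mol barrier in electronic energy above the minimum at the reactant end of the path at ωB97M-V/def2-TZVP//B3LYP-D3(BJ)/def2-SVP in the gas phase.

Zero-point energy is the first term to include, and the shift then has a 19.2 kcal/mol barrier in electronic energy with zero-point energy above the minimum at the reactant end of the path at ωB97M-V/def2-TZVP//B3LYP-D3(BJ)/def2-SVP in the gas phase. Going from electronic energy to electronic energy with zero-point energy at B3LYP-D3(BJ)/def2-SVP in the gas phase lowers the barrier, counted from the minimum at the reactant end of the path, by 1.9 kcal/mol.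

The next quantity is enthalpy. The enthalpy of activation is the enthalpy of the saddle point minus that of the reactant, so it carries the zero-point energy and the thermal energy of both structures. This shift has an 18.9 kcal/mol barrier in enthalpy above the minimum at the reactant end of the path at ωB97M-V/def2-TZVP//B3LYP-D3(BJ)/def2-SVP in the gas phase. Going from electronic energy to enthalpy at B3LYP-D3(BJ)/def2-SVP in the gas phase lowers the barrier, counted from the minimum at the reactant end of the path, by 2.2 kcal/mol.

Free energy comes next, and for this step the calculation arrives at a 20.2 kcal/mol barrier in free energy (harmonic, 1 atm) above the minimum at the reactant end of the path at ωB97M-V/def2-TZVP//B3LYP-D3(BJ)/def2-SVP in the gas phase. Going from electronic energy to free energy (harmonic, 1 atm) at B3LYP-D3(BJ)/def2-SVP in the gas phase moves the barrier, counted from the minimum at the reactant end of the path, by 0.9 kcal/mol, which counts as about the same.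

The treatment of low modes is the next setting, and the saddle point then carries a 19.7 kcal/mol barrier in free energy (low modes after Grimme, 1 atm) above the minimum at the reactant end of the path at ωB97M-V/def2-TZVP//B3LYP-D3(BJ)/def2-SVP in the gas phase. Going from electronic energy to free energy (low modes after Grimme, 1 atm) at B3LYP-D3(BJ)/def2-SVP in the gas phase lowers the barrier, counted from the minimum at the reactant end of the path, by 1.4 kcal/mol.

The standard state is the last setting: the harmonic treatment yields a 20.2 kcal/mol barrier in free energy (harmonic, 1 M) above the minimum at the reactant end of the path at ωB97M-V/def2-TZVP//B3LYP-D3(BJ)/def2-SVP in the gas phase, and the treatment of low modes yields a 19.7 kcal/mol barrier in free energy (low modes after Grimme, 1 M) above the minimum at the reactant end of the path at ωB97M-V/def2-TZVP//B3LYP-D3(BJ)/def2-SVP in the gas phase.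

Where does the path end, once the saddle point is passed? The step has a -56.2 kcal/mol reaction energy in electronic energy between the minima at the two ends of the path at B3LYP-D3(BJ)/def2-SVP in the gas phase. It has a -50.1 kcal/mol reaction energy in electronic energy between the minima at the two ends of the path at ωB97M-V/def2-TZVP//B3LYP-D3(BJ)/def2-SVP in the gas phase.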